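Which groups sit on the reacting atoms of `C[SiH:2](C)[C:4](c1ccccc1)=[O:1]>>C[SiH:2](C)[O:1][C:4]c1ccccc1`?

As drawn, from left to right, this step is a 1,2-shift of silicon from carbon to oxygen in an acylsilane.

In the reactant, `C[SiH:2](C)[C:4](=[O:1])c1ccccc1`, C4 is a carbonyl carbon with three neighbours: O1 by a double bond, Si2 by a single bond, and a phenyl ring. Si2 has four neighbours: C4, two methyl groups and one hydrogen atom. O1 has C4 as its sole neighbour.

Which bonds are new on the product side, and which are gone? Si2-O1 forms, a new bond between the silicon atom and the oxygen atom. Si2-C4 breaks, and the silicon atom has no bond to the carbonyl carbon on the product side. C4-O1 drops to a single bond.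

What does the product side hold? It is one molecule, `C[SiH:2](C)[O:1][C:4]c1ccccc1`, an isomer of the reactant with its atoms joined in a new way. O1 now bridges Si2 and C4. C4 has two bonds, to O1 and to the phenyl ring, and it bears no hydrogen atom and no formal charge. Two of its valence electrons lie outside any bond: as drawn, C4 is a carbene carbon, and the product is a siloxycarbene.

The geometries, the harmonic frequencies and the energies all come from one level, B3LYP-D3(BJ)/def2-SVP in the gas phase; for both reaction energies the reactant side's energy is taken off the product side's: a difference between the reactant and the product, each at its lowest located minimum; in this class one molecule becomes another. The correction of this step is -0.7 kcal/mol: its reaction energy is 30.7 kcal/mol in electronic energy and 30.0 kcal/mol with zero-point energy. Every vibration keeps some energy even at absolute zero, its zero-point energy; no molecule is gained or lost here, so the correction reflects stiffer or softer vibrations, not more or fewer of them. Over all 14,077 computed steps in which one molecule becomes another, whatever their class, none larger than 26 non-hydrogen atoms, the correction has a median of 0.0 kcal/mol, and four in five lie between -0.9 kcal/mol and +1.8 kcal/mol; without a class to go by, the estimate is the electronic reaction energy itself, give or take 1.8 kcal/mol. Set apart as this class, 105 counted steps show a median correction of -0.7 kcal/mol, with -0.9 kcal/mol to -0.3 kcal/mol for four in five; this step lies inside that range. The class's rule gives a further step's reaction energy with zero-point energy as its electronic reaction energy less 0.7 kcal/mol, give or take 0.4 kcal/mol (how far that range reaches from its median); such a margin covers the correction alone and says nothing of how accurate either reaction energy is. On this step the coarser rule adds nothing: 30.7 kcal/mol against 30.0 kcal/mol computed, 0.7 kcal/mol apart, inside the coarser rule's margin of 1.8 kcal/mol. The class's rule on this step: 30.7 kcal/mol less 0.7 kcal/mol gives 30.0 kcal/mol, which is the computed value to the tenth; on this step the class's rule is the closer of the two.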